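`C=C[N:6]=[N+:9]=[N-:2].C[C:4]#[C:5]c1ncco1`

What does one methylene group do when it is slipped in beside N6 of an organic azide facing an alkyne? The two reactions are `C=C[N:6]=[N+:9]=[N-:2].C[C:4]#[C:5]c1ncco1>>C=C[n:6]1[n:9][n:2][c:5](-c2ncco2)[c:4]1C` for the vinyl member and `C=CC[N:6]=[N+:9]=[N-:2].C[C:4]#[C:5]c1ncco1>>C=CC[n:6]1[n:9][n:2][c:5](-c2ncco2)[c:4]1C` for the allyl member. The alkyne partner is identical in both, with a methyl group on C4 and the oxazole ring on C5. Two bonds form, N6-C4 and N2-C5. The product in each case carries a new five-membered triazole ring beside the oxazole ring.

The varied group sits on N6, an atom that gains a bond in this step. In the vinyl member the carbon-carbon double bond is attached directly to N6. In the allyl member a methylene group separates the two. Two questions are open. How high is the barrier in each member? And does the change at N6 alter the balance between the two new bonds at the transition state?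

The barrier comes up for inspection now. Unless something else is named, an energy here is an electronic energy at ωB97M-V/def2-TZVP on geometries from B3LYP-D3(BJ)/def2-SVP in the gas phase, and a barrier is counted from the complex of the two partners. Going from the vinyl member to the allyl member lowers the barrier in electronic energy above the complex of the two partners at ωB97M-V/def2-TZVP//B3LYP-D3(BJ)/def2-SVP in the gas phase by 2.9 kcal/mol, from 26.4 kcal/mol to 23.5 kcal/mol.

Next comes each member's transition state, where the reacting atoms form a ring of five atoms. The change was made at N6, and the bond to ask about is N6-C4. How far has it come in the vinyl member, set against N2-C5? Bond orders are Wiberg bond orders in the IAO basis, at B3LYP-D3(BJ)/def2-SVP. N2-C5 and N6-C4 are about equally far along at the transition state of the vinyl member. The same question goes to the allyl member, where the methylene group stands on N6. At the transition state of the allyl member, N6-C4 and N2-C5 are about equally far along.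

There remain each new bond taken on its own, and how evenly the pair changes. Setting the two members side by side on these counts, the two members are about the same in the mean share of their change in bond order that the two forming bonds have made, the share of its change in bond order that N6-C4 has made, the share of its change in bond order that N2-C5 has made and the synchronicity, all at the transition state. Where on the path does the saddle point lie? The transition state is early in both members.

Where does the step end, once the triazole ring is closed? The reaction energy in electronic energy between the minima at the two ends of the path at ωB97M-V/def2-TZVP//B3LYP-D3(BJ)/def2-SVP in the gas phase for the vinyl member, -69.0 kcal/mol, is higher than that for the allyl member, -74.1 kcal/mol.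

The level used for the geometries offers a second look at the two barriers, and the reader can set it beside the figures above. The calculation gives the vinyl member a 23.1 kcal/mol barrier in electronic energy above the complex of the two partners at B3LYP-D3(BJ)/def2-SVP in the gas phase for the vinyl member. The allyl member comes to a 20.2 kcal/mol barrier in electronic energy above the complex of the two partners at B3LYP-D3(BJ)/def2-SVP in the gas phase for the allyl member.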